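`C[C:3](c1ccccc1)=[N+:8]=[N-:6].N#C[C:2]#[CH:9]>>C[C@:3]1(c2ccccc2)[N:8]=[N:6][CH:9]=[C:2]1C#N`

`C[C:3](C#N)=[N+:8]=[N-:6].N#C[C:2]#[CH:9]>>C[C@:3]1(C#N)[N:8]=[N:6][CH:9]=[C:2]1C#N`

Each of the two reactions drawn here, read from left to right, is a 1,3-dipolar cycloaddition of a diazo compound to an alkyne.

Same in both: the alkyne partner and the bonds that change. That partner is a terminal alkyne, with its hydrogen on C9 and a cyano group on C2. The other molecule is a diazo compound each time: C3 is the diazo carbon, N8 the central nitrogen, N6 the terminal nitrogen, and C3 carries a methyl group. Two bonds form, C3-C2 and N6-C9. No bond breaks. C3-N8 drops to a single bond and C2-C9 drops to a double bond.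

The one change: the phenyl member has a phenyl group on C3, and the cyano member has a cyano group there. Note for later: the varied group sits directly on C3, one end of the new bond C3-C2.

Each product is a five-membered ring with two adjacent nitrogens. Going round it: C3, N8, N6, C9, C2, with a double bond between N8 and N6 and another between C9 and C2. C3 is now a ring carbon with four single bonds: to N8, to C2, to the methyl group and to the varied group. The cyano member's product carries two cyano groups, on C3 and C2; the phenyl member's carries one, on C2.

Two barriers that lie 1.0 kcal/mol or less apart count as too close to call; both kinds of energy are computed on one set of geometries, optimised at B3LYP-D3(BJ)/def2-SVP, with the harmonic frequencies from there; every barrier below is computed at B3LYP-D3(BJ)/def2-SVP in the gas phase; the zero of both barriers is the separated molecules; 298.15 K and 1 atm, ideal gas, are the conditions of the free energies; from two separated molecules a barrier in free energy also counts the free motion that is lost when the two move as one at the saddle point, which the electronic energy leaves out.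

The phenyl member's barrier stands at 5.8 kcal/mol and the cyano member's at 11.8 kcal/mol in electronic energy; the phenyl member's is the lower by 6.0 kcal/mol.

For the phenyl member the barrier in free energy is 17.9 kcal/mol, for the cyano member it is 23.9 kcal/mol; between the two lies a gap of 6.0 kcal/mol, the phenyl member being the lower.

From electronic energy to free energy the phenyl member's barrier moves by +12.1 kcal/mol and the cyano member's by +12.1 kcal/mol; the gap, the cyano member's barrier less the phenyl member's, stays at +6.0 kcal/mol: unchanged to the tenth.

Across 327 counted pairs of 313 reactions in this class, 12.8 kcal/mol is the median size of a barrier's move and 0.6 kcal/mol that of a gap's; eight of ten gaps move by 1.1 kcal/mol or less; where the gap is called in electronic energy, in 226 pairs, the order holds in free energy in 196, turns in none and is too close to call in 30; the count takes in this pair too.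

With a further pair of the class in view, the gap in electronic energy stands for the gap in free energy, give or take 1.1 kcal/mol in eight cases of ten; against a gap's 0.6 kcal/mol, a barrier's own median move is 12.8 kcal/mol: twice as much or more; these numbers leave aside how near the harmonic treatment comes to the truth.

For this pair the gap's move is 0.0 kcal/mol: within the 1.1 kcal/mol that covers eight cases of ten; the pair's order holds: the phenyl member has the lower barrier in electronic energy and in free energy.

How often such an estimate holds was counted on some computed cases of the class; for further cases it may hold less often.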